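`CC(C)(C)[N+:6](=[CH2:8])[O-:4].N#C[C:2]#[C:5]C#N>>CC(C)(C)[N:6]1[CH2:8][C:2](C#N)=[C:5](C#N)[O:4]1`

`c1ccc([N+:6](=[CH2:8])[O-:4])cc1.N#C[C:2]#[C:5]C#N>>N#C[C:2]1=[C:5](C#N)[O:4][N:6](c2ccccc2)[CH2:8]1`

The two reactions shown share their class: either one, taken from left to right as drawn, is a 1,3-dipolar cycloaddition of a nitrone to an alkyne.

Both reactions have on the left-hand side one and the same alkyne, `N#C[C:2]#[C:5]C#N`, whose carbons C2 and C5 are joined by a triple bond and each carry a cyano group. The other molecule on the left-hand side is in each case a nitrone: the methylene carbon C8 is doubly bonded to N6, O4 is singly bonded to N6, and the drawing gives N6 a positive and O4 a negative formal charge. In the tert-butyl member this nitrone is `[CH2:8]=[N+:6]([O-:4])C(C)(C)C`; in the phenyl member it is `[CH2:8]=[N+:6]([O-:4])c1ccccc1`. The right-hand side of each reaction holds one molecule, a ring of five atoms that runs N6, C8, C2, C5, O4 and back to N6, and it carries no formal charges. Two bonds stand on the right-hand side that the left-hand side does not have: C8-C2 and O4-C5. No bond of the left-hand side is gone altogether. C8-N6 drops to a single bond, and C2-C5, a triple bond on the left-hand side, is a double bond on the right-hand side. The one group that is changed is the group on N6: tert-butyl in the tert-butyl member, phenyl in the phenyl member. On both sides of each reaction this group is bonded directly to N6, an atom whose bonds change, and on the right-hand side it is a substituent on the ring.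

Reaction energies are ranked with their signs, the more negative being the lower, and not ranked at 1.0 kcal/mol or less apart; the four numbers rest on the structures optimised at B3LYP-D3(BJ)/def2-SVP; either member's reaction energy is a difference between the separate, relaxed molecules of the two sides: right-hand side less left-hand side; the reaction energies compared are electronic ones, for the gas phase.

At B3LYP-D3(BJ)/def2-SVP, -48.0 kcal/mol is computed as the reaction energy of the tert-butyl member, -51.0 kcal/mol as that of the phenyl member; the two differ by 3.0 kcal/mol, with the phenyl member the lower.

For the reaction energy at ωB97M-V/def2-TZVP the calculation returns -53.7 kcal/mol for the tert-butyl member and -55.7 kcal/mol for the phenyl member; the two differ by 2.0 kcal/mol, with the phenyl member the lower.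

On paper, the phenyl member's reaction forwards and the tert-butyl member's backwards add up to an exchange, whose energy is the phenyl member's reaction energy less the tert-butyl member's.

From B3LYP-D3(BJ)/def2-SVP to ωB97M-V/def2-TZVP, -5.7 kcal/mol is the shift of the tert-butyl member's reaction energy and -4.7 kcal/mol that of the phenyl member's; the difference was -3.0 kcal/mol and becomes -2.0 kcal/mol: a change of 1.0 kcal/mol.

From 297 reactions of this class 293 pairs were formed and counted: a pair's difference changes by a median of 0.7 kcal/mol, against 0.9 kcal/mol for a reaction energy alone, both as sizes; in eight pairs out of ten the change is 1.9 kcal/mol or less; of 188 pairs with a lower member at B3LYP-D3(BJ)/def2-SVP, that member is still the lower at ωB97M-V/def2-TZVP in 174, the other one in none, and the call is too close in 14; that count includes this pair.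

For a pair of the class that was not counted, the difference at B3LYP-D3(BJ)/def2-SVP is kept as the estimate at ωB97M-V/def2-TZVP, with 1.9 kcal/mol either way covering eight cases out of ten; of the 188 ranked pairs the ranking survives in 174; one reaction energy alone shifts by 0.9 kcal/mol in the median, more than the 0.7 kcal/mol of a difference but short of double; the accuracy of either level is not what these counts test.

The rule, applied to this pair, misses by 1.0 kcal/mol, within the 1.9 kcal/mol allowed; and the phenyl member keeps the lower reaction energy from B3LYP-D3(BJ)/def2-SVP to ωB97M-V/def2-TZVP.

How often such an estimate holds was counted on some computed cases of the class; for further cases it may hold less often.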